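`O=[c:8]1[o:9][n:1][c:7](-[c:4]2ccc(C(F)F)cc2)[o:3]1>>O=[C:8]=[O:9].FC(F)c1cc[c:4]([N:1]=[C:7]=[O:3])cc1`

`CCc1cc[c:4](-[c:7]2[n:1][o:9][c:8](=O)[o:3]2)cc1>>CCc1cc[c:4]([N:1]=[C:7]=[O:3])cc1.O=[C:8]=[O:9]`

The pair shown is made of two reactions of a single class: from left to right as drawn, a loss of carbon dioxide from a dioxazolone to an isocyanate (the Lossen type) each time.

The same five-membered ring, with the ring atoms C8, O9, N1, C7 and O3, stands on the left-hand side of both the difluoromethyl member and the ethyl member. Each left-hand side is a single molecule: this ring, with a carbonyl oxygen on C8 and a benzene ring joined through C4 to C7. Each right-hand side holds two molecules. One is carbon dioxide, built from C8, O9 and the carbonyl oxygen. The other is an isocyanate in which the benzene ring carries N1 on C4, with N1 bonded to C7 and C7 bonded to O3. In both reactions the right-hand side has one new bond, C4-N1, which forms. Three bonds are gone: C4-C7, N1-O9 and C8-O3 break. C7-O3 rises to a double bond, and so does O9-C8. The one changed group is the substituent on the benzene ring: a difluoromethyl group, one carbon bearing two fluorines and a hydrogen, in the difluoromethyl member, and an ethyl group in the ethyl member. On the left-hand side it stands para to C4, the ring carbon that bears C7. On the right-hand side it stands para to C4, which now bears N1. Two ring carbons lie between C4 and the ring carbon that carries the group, on either way round the ring.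

Lower means further towards the negative; at 1.0 kcal/mol or less apart, two reaction energies are too close to call; only the kind of energy changes; level and medium stay B3LYP-D3(BJ)/def2-SVP and the gas phase; right-hand side less left-hand side, taken between the separate, relaxed molecules of the two sides: that is either member's reaction energy; structures are not part of the comparison: reactants and products are those of B3LYP-D3(BJ)/def2-SVP, and so are the harmonic frequencies; the conditions behind a free energy are an ideal gas at 1 atm for each molecule, and 298.15 K; both reactions split one molecule into two; the entropy gained with the new free motion enters only the free energy, with a minus sign.

In electronic energy, -41.7 kcal/mol is computed as the reaction energy of the difluoromethyl member, -40.3 kcal/mol as that of the ethyl member; the difluoromethyl member's reaction energy is the lower of the two, by 1.4 kcal/mol.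

In free energy the reaction energy of the difluoromethyl member is -55.8 kcal/mol and that of the ethyl member -54.4 kcal/mol: the difluoromethyl member is lower in reaction energy by 1.4 kcal/mol.

Run the ethyl member's reaction forwards and the difluoromethyl member's backwards, on paper: the energy of that exchange is the ethyl member's reaction energy less the difluoromethyl member's.

On going from electronic energy to free energy the reaction energy of the difluoromethyl member shifts by -14.1 kcal/mol, the one of the ethyl member by -14.1 kcal/mol; the difference is +1.4 kcal/mol both times: unchanged to the tenth.

From 190 reactions of this class 269 pairs were formed and counted: by size, reaction energies shift by 14.1 kcal/mol in the median and differences change by 0.3 kcal/mol; eight in ten differences change by no more than 0.6 kcal/mol; a lower member is named in electronic energy in 104 pairs; in free energy that member stays lower in 93, gives way in none, and the call is too close in 11; this pair was itself counted.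

Looking ahead to the next pair of this class, estimate the difference in free energy by the one in electronic energy; eight times out of ten the two lie within 0.6 kcal/mol; of the 104 ranked pairs the ranking survives in 93; for a single reaction energy the median shift is 14.1 kcal/mol, two times the difference's 0.3 kcal/mol or more; the 0.6 kcal/mol reflects how the differences scatter, not how accurate the harmonic treatment is.

The rule holds exactly here: the difference is the same to the tenth at both settings; in electronic energy as in free energy, the lower reaction energy belongs to the difluoromethyl member.

How often such an estimate holds was counted on some computed cases of the class; for further cases it may hold less often.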